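`C[C:2](=[O:8])[CH:10]=[C:4]=[O:3].CS[C:9]#[CH:7]`

Two bonds have to be made, O8-C7 and C4-C9, and the reaction as drawn is `C[C:2](=[O:8])[CH:10]=[C:4]=[O:3].CS[C:9]#[CH:7]>>CS[c:9]1[c:4](=[O:3])[cH:10][c:2](C)[o:8][cH:7]1`. As drawn, from left to right, this step is a [4+2] cycloaddition of an alpha-oxoketene with an alkyne to a 4H-pyran-4-one.

The alpha-oxoketene is `C[C:2](=[O:8])[CH:10]=[C:4]=[O:3]`. At one end of its chain, C2 bears a methyl group and is double-bonded to O8, the ketone oxygen. C2 is also joined by a single bond to C10, which bears one hydrogen. C10 is double-bonded to C4, and C4 is double-bonded to O3, the ketene oxygen. C4 thus holds two double bonds and bears no other group.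

The alkyne is `[CH:7]#[C:9]SC`. Its triple bond joins C9 and C7. C7 is the terminal carbon and bears one hydrogen. C9 bears a sulfur atom, and that sulfur bears a methyl group.

The ketone oxygen O8 bonds to the terminal alkyne carbon C7, and O8-C7 forms. The ketene carbon C4 bonds to the sulfur-bearing alkyne carbon C9, and C4-C9 forms. No bond breaks in this step, and each molecule brings all of its atoms into the product. Around the new bonds, C2-C10 rises to a double bond, while O8-C2 and C10-C4 each drop to a single bond. C7-C9, a triple bond in the alkyne, stands as a double bond in the product.

The product is `CS[c:9]1[cH:7][o:8][c:2](C)[cH:10][c:4]1=[O:3]`, with one new six-membered ring closed by O8-C7 and C4-C9 and with O8 as its ring oxygen. In it, C2 bears the methyl group, C4 bears O3 as a ketone carbonyl, C9 bears the sulfur with its methyl group, and C7 and C10 each bear one hydrogen.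

In this class two molecules meet at the saddle point; level, geometries and harmonic frequencies: B3LYP-D3(BJ)/def2-SVP, gas phase; both barriers count from the separated molecules. Zero-point energy is what a molecule's vibrations keep at absolute zero; a barrier takes in its change from starting point to saddle point. A correction of +1.0 kcal/mol leads from 14.9 kcal/mol in electronic energy to 15.9 kcal/mol with zero-point energy. 239 reactions counted for the class: a median correction of +1.0 kcal/mol, four in five between +0.7 kcal/mol and +1.3 kcal/mol. Adding 1.0 kcal/mol to the electronic barrier of each of these reactions gave the one with zero-point energy to within 0.3 kcal/mol in at least four cases in five: the margin to keep. Here: 14.9 kcal/mol plus 1.0 kcal/mol makes 15.9 kcal/mol, against 15.9 kcal/mol computed: 0.0 kcal/mol apart, inside the margin. This step's electronic barrier is better taken from ωB97M-V/def2-TZVP, which on the same geometries gives 23.1 kcal/mol.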